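On the reacting carbons of `C[CH3:9].[H]/[N:4]=[N+:5](/C(=C)C)[C-:8]=C>>C=C(C)[N:5]([C:8](=C)[CH2:9]C)[NH2:4]`, C9 bears a methyl group and three hydrogens, H9 among them, and C8 bears a methylene end through a double bond, beside its bond to N5. Sorted by what happens to the bonds, this step stands with steps that start from two molecules, from a public data set, recomputed alike, in which likewise a carbon-carbon bond forms, a hydrogen-nitrogen bond forms, a carbon-hydrogen bond breaks and a nitrogen-nitrogen double bond becomes a single bond. In the steps of one class the same bonds change and the same ones share an atom; the members have at most 9 non-hydrogen atoms.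

Which molecules meet here? The partner `C[CH3:9]` is ethane. The partner `[H]/[N:4]=[N+:5](/C(=C)C)[C-:8]=C` is an open-chain molecule, neutral overall, with formal charges on two neighbouring atoms: positive on N5, negative on C8.

What sits on the nitrogens? N4 carries one hydrogen and a double bond to N5. N5 carries an isopropenyl group in addition to N4 and C8.

Which bonds change, and between which atoms? C9-C8 forms, which joins the two molecules. H9 leaves carbon for nitrogen: C9-H9 breaks and N4-H9 forms. N5-N4 drops to a single bond.

What is new in the product `C=C(C)[N:5]([C:8](=C)[CH2:9]C)[NH2:4]`? N4 now bears two hydrogens as an amino group, C8 bears an ethyl group through C9, and neither N5 nor C8 carries a formal charge.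

The geometries come from B3LYP-D3(BJ)/def2-SVP; the barriers, electronic energies in the gas phase, count from the separated molecules. At M06-2X/def2-TZVP this step's barrier is 27.2 kcal/mol, at ωB97M-V/def2-TZVP 26.9 kcal/mol: a move by -0.3 kcal/mol. The class's own record, 44 steps computed alike: a median move of -0.9 kcal/mol, eight of ten from -1.4 kcal/mol to -0.1 kcal/mol: this step lies inside that span. Take the barrier at M06-2X/def2-TZVP of a next step computed alike and add the median of its class; the barrier at ωB97M-V/def2-TZVP should lie within 0.8 kcal/mol of that: the sum lay that near in eight of ten or more of the steps counted. With nothing added this step's barriers at M06-2X/def2-TZVP and at ωB97M-V/def2-TZVP lie 0.3 kcal/mol apart; adding the median gives 26.3 kcal/mol and leaves 0.6 kcal/mol: within the allowance; for this one step adding the median widens the miss. This step belongs to the 44 steps counted.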